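Let us put the reaction on the board and read what is drawn: `C[C@@:1](N)([OH:7])[C@H:2](N)[CH3:9]>>C[C:1](N)([CH3:9])[C@@H:2](N)[OH:7]`. On the left, C1 carries a methyl group, an amino group and the hydroxyl group with O7. Its neighbour C2 carries a hydrogen, a second amino group and the methyl group C9. On the right, C1 holds two methyl groups and its amino group, and C2 holds the hydrogen, its amino group and the hydroxyl group. So two groups trade places across the bond between the two carbons, and that bond stays. We mark the changes: C1-C9 forms, C2-O7 forms, C2-C9 breaks, C1-O7 breaks. The reacting atoms form a ring of four atoms at the transition state.

From these structures one would expect an exchange through a single transition state. The forecaster reasoned that the amino group on C1 would ease the loss of the hydroxyl group, and that C1-O7 would change before C2-O7. It reasoned that the path would run in two stages: the hydroxyl group would depart and bridge, and then the methyl group would complete the exchange. The forecaster argued that forcing a methyl group across the carbon-carbon bond would carry the main cost. The forecaster judged both ends to be amino alcohols of like stability, and it reasoned that the transition state should sit near the middle of the path.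

Now we let the calculation speak, and one convention goes up on the board: what follows is electronic energy at B3LYP-D3(BJ)/def2-SVP in the gas phase wherever nothing else is named, with each barrier counted from the minimum at the reactant end of the path. The bond orders are of Wiberg's kind, in the IAO basis and the charges are IAO charges.

On the way along the path, our eyes go to C1-O7 and C2-C9 in the calculation: 51% into the stretch of the path in which the bonds change, the electronic energy at B3LYP-D3(BJ)/def2-SVP in the gas phase stands at 76.2 kcal/mol above the minimum at the reactant end of the path; C1-C9 is 2.31 Å long (bond order 0.07), C2-O7 is 2.30 Å long (0.06), C2-C9 is 1.83 Å long (0.78), C1-O7 is 2.41 Å long (0.17).

Where does the transition state come? The transition state comes at 65% of the stretch of the path in which the bonds change. The blind forecast that the transition state would be central holds: the four forming and breaking bonds have made 53% of their change in bond order at the transition state, on average: by that measure (under 40% early, over 60% late) it is central; where it lies on the way, in per cent of the stretch, is another measure.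

The height of that saddle comes out in the calculation as a barrier of 93.5 kcal/mol in electronic energy above the minimum at the reactant end of the path at ωB97M-V/def2-TZVP//B3LYP-D3(BJ)/def2-SVP in the gas phase. The path's own computed result is a barrier of 91.5 kcal/mol in electronic energy above the minimum at the reactant end of the path at B3LYP-D3(BJ)/def2-SVP in the gas phase. The blind forecast of 52.0 kcal/mol for the barrier in electronic energy above the minimum at the reactant end of the path at B3LYP-D3(BJ)/def2-SVP in the gas phase came out 39.5 kcal/mol too low.

Do C1-O7 and C2-O7 change in step or one after the other? The blind forecast that C1-O7 would change before C2-O7 along the path holds: along the path C2-O7 lags behind C1-O7. We write the two positions side by side: C1-O7 is half changed at 26% of the stretch of the path in which the bonds change, and C2-O7 is half changed at 73% of that stretch. Now we turn to the methyl group C9: C2-C9 is half changed at 62% of that stretch, and C1-C9 is half changed at 76% of that stretch. As for the overall course, the blind forecast that the path would run in two stages does not hold: the path has a single stage.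

We come back to C1-C9 and C2-O7 in the calculation, at the far side of the saddle: 97% into the stretch of the path in which the bonds change, the electronic energy at B3LYP-D3(BJ)/def2-SVP in the gas phase stands at 41.5 kcal/mol above the minimum at the reactant end of the path; C1-C9 is 1.91 Å long (bond order 0.82), C2-O7 is 1.55 Å long (0.89), C2-C9 is 2.46 Å long (0.03), C1-O7 is 2.51 Å long (0.02).

The point at 97% of that stretch is not the path's end: its energy stands 36.4 kcal/mol above the minimum at the product end of the path. The calculation finds a reaction energy of 5.1 kcal/mol in electronic energy between the minima at the two ends of the path at B3LYP-D3(BJ)/def2-SVP in the gas phase. At this level, the minimum at the product end lies higher than the forecaster's guess of like stability would put it.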